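I begin with the ring of the reacting atoms at the saddle point of `CC[CH:1]=[N+:5]=[N-:2].COC[C:3]#[C:8]C>>CC[C@H:1]1[N:5]=[N:2][C:8](C)=[C:3]1COC`: it has five atoms, C1, N5, N2, C8 and C3. As drawn, from left to right, this step is a 1,3-dipolar cycloaddition of a diazo compound to an alkyne.

Now I read the structures. C1 is the diazo carbon. It carries the ethyl group and one hydrogen. N5 is the middle nitrogen and N2 the end nitrogen. On the alkyne, C3 carries the methoxymethyl group and C8 carries the methyl group. Two bonds form: C1-C3 and N2-C8. C1-N5 drops to a single bond. C3-C8 is drawn triple on the left and double on the right. In the drawn product, C1, N5, N2, C8 and C3 are linked in one ring. I commit to that connectivity and move on.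

Where was the geometry found? The saddle point and the minima on both sides were optimised at B3LYP-D3(BJ)/def2-SVP. Every other level here is a single point on those geometries. Two questions are open. How high is this saddle point above the two molecules? How far do the barrier and the reaction energy differ from level to level?

What follows is electronic energy at B3LYP-D3(BJ)/def2-SVP in the gas phase, with each barrier counted from the separated molecules, wherever nothing else is named. The calculation puts the saddle point at a barrier of 11.0 kcal/mol in electronic energy above the separated molecules at B3LYP-D3(BJ)/def2-SVP in the gas phase. For the whole step I write down a reaction energy that comes to -57.4 kcal/mol in electronic energy between the separate, relaxed molecules of the two sides at B3LYP-D3(BJ)/def2-SVP in the gas phase. That is my reference.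

Next I hold the basis set and change the functional. What does the barrier read now? This single point gives a barrier of 13.9 kcal/mol in electronic energy above the separated molecules at ωB97X-D/def2-SVP//B3LYP-D3(BJ)/def2-SVP in the gas phase. For the whole step it has a reaction energy that comes to -63.6 kcal/mol in electronic energy between the separate, relaxed molecules of the two sides at ωB97X-D/def2-SVP//B3LYP-D3(BJ)/def2-SVP in the gas phase. With B3LYP-D3(BJ)/def2-SVP as the reference, ωB97X-D/def2-SVP//B3LYP-D3(BJ)/def2-SVP gives a barrier, counted from the separated molecules, that is 2.9 kcal/mol higher, in electronic energy in the gas phase.

Now I hold that functional and change the basis set. What do I get this time? I note a barrier of 16.5 kcal/mol in electronic energy above the separated molecules at ωB97X-D/def2-TZVP//B3LYP-D3(BJ)/def2-SVP in the gas phase. The step as a whole comes with a reaction energy that comes to -58.3 kcal/mol in electronic energy between the separate, relaxed molecules of the two sides at ωB97X-D/def2-TZVP//B3LYP-D3(BJ)/def2-SVP in the gas phase. With B3LYP-D3(BJ)/def2-SVP as the reference, ωB97X-D/def2-TZVP//B3LYP-D3(BJ)/def2-SVP gives a barrier, counted from the separated molecules, that is 5.5 kcal/mol higher, in electronic energy in the gas phase.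

One level remains. I hold this basis set and change the functional once again. What does the saddle point read here? I write down a barrier of 14.3 kcal/mol in electronic energy above the separated molecules at ωB97M-V/def2-TZVP//B3LYP-D3(BJ)/def2-SVP in the gas phase. Beside it goes a reaction energy that comes to -60.1 kcal/mol in electronic energy between the separate, relaxed molecules of the two sides at ωB97M-V/def2-TZVP//B3LYP-D3(BJ)/def2-SVP in the gas phase. With B3LYP-D3(BJ)/def2-SVP as the reference, ωB97M-V/def2-TZVP//B3LYP-D3(BJ)/def2-SVP gives a barrier, counted from the separated molecules, that is 3.3 kcal/mol higher, in electronic energy in the gas phase.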